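For the step `Fc1c(F)c(F)c([N:6]=[N+:3]=[N-:8])c(F)c1F.O=[N+]([O-])[CH:7]=[CH2:1]>>O=[N+]([O-])[C@@H:7]1[N:8]=[N:3][N:6](c2c(F)c(F)c(F)c(F)c2F)[CH2:1]1`, how high is the barrier, how long are the two forming bonds at the transition state, and where along the path does that transition state stand?

On seeing the two structures, the forecaster reasoned that the nitro group on C7 would make the alkene strongly electron-poor.

As drawn, from left to right, this step is a 1,3-dipolar cycloaddition of an azide to an alkene.

In the drawing, partner A is `[N-:8]=[N+:3]=[N:6]c1c(F)c(F)c(F)c(F)c1F`, which bears N3, N6 and N8, and partner B is `[CH2:1]=[CH:7][N+](=O)[O-]`, which bears C1 and C7. N6 carries the pentafluorophenyl ring and is joined to C1, the methylene end of the alkene, while the terminal nitrogen N8 is joined to C7, the carbon that bears the nitro group. C1-C7 drops to a single bond, and so does N3-N6. The product is a five-membered ring.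

The forecaster reasoned that the main interaction should run from the highest occupied orbital of the azide to the lowest unoccupied orbital of the alkene. It reasoned that the largest coefficients would sit on N6 and C1, so N6-C1 should be the more advanced of the two forming bonds. It expected N8-C7 to trail, since the nitro group on C7 would stabilise the negative charge developing there. The forecaster concluded that N6-C1 would be the shorter distance at the transition state and that N8-C7 would be the longer one. The forecaster reasoned that the pentafluorophenyl group would lower the frontier orbitals of the azide. That should slightly weaken the main interaction, and it should raise the electrophilic character of the azide. The forecaster concluded that the barrier above the complex of the two partners would stay within the range it assumed for azides meeting activated alkenes. The forecaster pictured the forming bonds as still long at the saddle point and concluded that the transition state would be early.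

Now the calculation, beginning with the course of the reaction: the path runs in one stage. The saddle point on that path settles the question of the distances. Its optimised structure has N6-C1 measuring 2.04 Å at the transition state; the forecast of 2.12 Å for N6-C1 turned out 0.08 Å too long, which counts as a hit. At the nitro end of the alkene the structure has N8-C7 measuring 2.19 Å. The forecast of 2.42 Å for N8-C7 turned out 0.23 Å too long. Set side by side, N8-C7 at the transition state, 2.19 Å, is longer than N6-C1, 2.04 Å. For scale, the finished ring has N6-C1 measuring 1.47 Å at the product end of the path and N8-C7 measuring 1.48 Å.

The energies come next. Unless the sentence names something else, read every energy as electronic energy at ωB97M-V/def2-TZVP on geometries from B3LYP-D3(BJ)/def2-SVP in the gas phase and every barrier as measured from the complex of the two partners. Reaching the shape of the saddle point has its price for each molecule, and here the electronic distortion energy of partner B at B3LYP-D3(BJ)/def2-SVP in the gas phase, 7.1 kcal/mol, is smaller than that of partner A, 19.6 kcal/mol. Against that price stands an electronic interaction energy of -16.9 kcal/mol between the two distorted partners at the transition state at B3LYP-D3(BJ)/def2-SVP in the gas phase. Two barriers belong to this step. One of them is a 9.9 kcal/mol barrier at B3LYP-D3(BJ)/def2-SVP in the gas phase, in electronic energy, above the separated molecules. The one that the question asks for is a 20.7 kcal/mol barrier at ωB97M-V/def2-TZVP//B3LYP-D3(BJ)/def2-SVP in the gas phase, in electronic energy, above the complex of the two partners; the blind forecast of 15.0 kcal/mol for the barrier in electronic energy above the complex of the two partners at ωB97M-V/def2-TZVP//B3LYP-D3(BJ)/def2-SVP in the gas phase turned out 5.7 kcal/mol too low. Past the saddle point, the step closes with a reaction energy of -22.0 kcal/mol at ωB97M-V/def2-TZVP//B3LYP-D3(BJ)/def2-SVP in the gas phase, in electronic energy, between the minima at the two ends of the path.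

That leaves the place of the saddle point along the path, and bond orders answer it. By bond order is meant the Wiberg bond order in the IAO basis, by charge the IAO charge, at B3LYP-D3(BJ)/def2-SVP. The two new bonds show a bond order of 0.38 for N6-C1 at the transition state and a bond order of 0.33 for N8-C7. The bonds of the old framework show a bond order of 1.50 for C1-C7 and a bond order of 2.15 for N8-N3. Scaled to the whole change, N6-C1 stands at 40% of its change in bond order, and N8-C7 stands at 33% of its change in bond order. The two forming bonds have made 36% of their change in bond order on average. On the position of the saddle point, the blind forecast that the transition state would be early holds: this is an early transition state.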